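In `C[Si](C)(C)CC[CH2:3][N+:9]#[C-:8]>>C[Si](C)(C)CC[CH2:3][C:8]#[N:9]`, the reacting atoms sit at one end of a chain: C3 is a methylene carbon with two hydrogens, bonded to a neighbouring methylene carbon on one side and to N9 on the other, and N9 is triple-bonded to the terminal carbon C8. The step drawn here, read from left to right, is a rearrangement of an isocyanide to a nitrile.

The left-hand molecule is a chain of three methylene carbons, capped at one end by a trimethylsilyl group and at the other, through C3, by the isocyano group. In that group, N9 carries a formal positive charge and C8 a formal negative charge. The right-hand molecule is a nitrile and carries no formal charges. On the product side, C3-C8 is the new bond, joining the methylene carbon to the carbon of the cyano group. C3-N9 is gone, and N9 is the end atom of the molecule, bonded to C8 alone.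

Both levels are run on one set of geometries, from B3LYP-D3(BJ)/def2-SVP; each reaction energy is taken between the reactant and the product, each at its lowest located minimum; all energies are electronic energies in the gas phase. At B3LYP-D3(BJ)/def2-SVP this step's reaction energy is -19.9 kcal/mol; at B3LYP-D3(BJ)/def2-TZVP it is -21.3 kcal/mol; the shift is -1.4 kcal/mol. Among the 192 steps counted for this class, the median shift is -1.6 kcal/mol and eight of ten fall between -1.7 kcal/mol and -1.3 kcal/mol; this step is among those counted and lies inside that span. Given a further step of the class, its reaction energy at B3LYP-D3(BJ)/def2-SVP less 1.6 kcal/mol stands for the one at B3LYP-D3(BJ)/def2-TZVP, with a margin of 0.3 kcal/mol, that span's farthest reach from its median; it is the shift's spread that the margin measures: how near either level comes to the true value is another matter. This step by the rule: -19.9 kcal/mol less 1.6 kcal/mol comes to -21.5 kcal/mol, where B3LYP-D3(BJ)/def2-TZVP gives -21.3 kcal/mol, a gap of 0.2 kcal/mol, inside the margin.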